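`C/[N:4]=[CH:9]/[C:8](C1CCC1)=[C:3](C)[CH3:7]>>C[NH:4]/[CH:9]=[C:8](/C1CCC1)[C:3](C)=[CH2:7]`

`CC(C)(C)[C:8](/[CH:9]=[N:4]/C)=[C:3](C)[CH3:7]>>CC(C)(C)/[C:8](=[CH:9]/[NH:4]C)[C:3](C)=[CH2:7]`

Each of the two reactions drawn here, read from left to right, is a [1,5] sigmatropic shift of hydrogen from a methyl group, cis to the imine carbon and facing the lone pair of nitrogen, to the nitrogen of a 1-azadiene, giving a dienamine.

The cyclobutyl member and the tert-butyl member share one five-atom chain, N4, C9, C8, C3, C7, and the same bond changes along it. Each reactant is an imine whose nitrogen, N4, carries a methyl group and whose carbon, C9, carries one hydrogen and is joined to C8. C8 is double-bonded to C3, and C3 bears two methyl groups, one of which is C7. In both reactions H7 passes from C7 to N4: H7-N4 forms and H7-C7 breaks. C7-C3 rises to a double bond and C8-C9 rises to a double bond; C3-C8 drops to a single bond and C9-N4 drops to a single bond. The one group that differs stands on C8, the middle atom of the chain, two bonds from N4 and two bonds from C7. The cyclobutyl member has there a saturated four-membered carbon ring, attached through one ring carbon; the tert-butyl member has a carbon bearing three methyl groups. The products are dienamines in which N4 bears the former H7, its methyl group and C9, and C7 is a terminal methylene carbon double-bonded to C3.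

A gap is called only where it is larger than 1.0 kcal/mol; electronic energy and the level B3LYP-D3(BJ)/def2-SVP apply to every barrier here; either member's barrier starts from the reactant at its lowest located minimum; the geometries come from the gas phase for both media. For the cyclobutyl member the barrier in the gas phase is 23.8 kcal/mol, for the tert-butyl member it is 22.0 kcal/mol; the tert-butyl member's is the lower by 1.8 kcal/mol. The cyclobutyl member's barrier stands at 24.0 kcal/mol and the tert-butyl member's at 22.9 kcal/mol in a conductor-like polarizable continuum model of acetonitrile; the gap is 1.1 kcal/mol, and the lower barrier is the tert-butyl member's. With the change of medium the cyclobutyl member's barrier moves by +0.2 kcal/mol and the tert-butyl member's by +0.9 kcal/mol; with its sign, as the tert-butyl member's barrier less the cyclobutyl member's, the gap reads -1.8 kcal/mol and then -1.1 kcal/mol: a move of 0.7 kcal/mol. With 163 pairs of 135 reactions of this class counted, a single barrier moves by a median of 0.5 kcal/mol, the gap of a pair by a median of 0.4 kcal/mol, signs left aside; eight of ten gaps stay within 1.0 kcal/mol; where the gap is called in the gas phase, in 91 pairs, the order holds in the conductor-like model of acetonitrile in 85, turns in none and is too close to call in 6; the class's count takes in this pair too. Should a further pair of this class come up, take the gap in the gas phase as the estimate of the gap in the conductor-like model of acetonitrile, usually to within 1.0 kcal/mol; the barriers themselves move somewhat further: 0.5 kcal/mol in the median against 0.4 kcal/mol, less than twice as far; the 1.0 kcal/mol comes from the spread of the gaps' moves and says nothing of the error of the continuum model. This pair's own move of the gap, 0.7 kcal/mol, lies within the 1.0 kcal/mol that covers eight cases of ten; the pair's order holds: the tert-butyl member has the lower barrier in the gas phase and in the conductor-like model of acetonitrile.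

How often such an estimate holds was counted on some computed cases of the class; for further cases it may hold less often.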